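How high is the barrier when this ring alcohol meets this imine, and what margin do I keep on a further step of the same sort?

Begin with the ring of atoms in which the bonds change, and look for it in this reaction: `CC1C[CH:3](C)[CH:1]1[OH:4].[NH:6]=[CH2:9]>>CC(C[CH:3](C)[CH2:9][NH2:6])[CH:1]=[O:4]`. A carbon-carbon bond forms, a hydrogen-nitrogen bond forms, a carbon-carbon bond breaks, a hydrogen-oxygen bond breaks, a carbon-oxygen single bond becomes a double bond and a carbon-nitrogen double bond becomes a single bond: this step and the other members of its class, steps that start from two molecules, taken from a public data set and computed anew, share this pattern of bonds. Of a structure only the changing bonds, and which of them have an atom in common, decide on membership; 10 non-hydrogen atoms is the largest member's size.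

One molecule, `CC1C[CH:3](C)[CH:1]1[OH:4]`, is an alcohol built on a four-membered ring of carbon atoms. C1 carries one hydrogen and the hydroxyl group, made up of O4 and H4. Its ring neighbours are C3 and another carbon, each bearing a methyl group and one hydrogen, and a methylene carbon closes the ring between those two. The other molecule, `[CH2:9]=[NH:6]`, is methanimine: C9 bears two hydrogens, N6 bears one, and a double bond links them. At the saddle point the reacting atoms form a ring of six: C1, C3, C9, N6, H4 and O4. C3-C1 breaks and the four-membered ring opens, while C3-C9 forms. O4-H4 breaks and N6-H4 forms, which hands H4 from oxygen to nitrogen. C1-O4 rises to a double bond, and C9-N6 drops to a single bond. The product is an open chain: C1 is now the carbon of an aldehyde group, C3 bears C9 in place of C1, and C9 is a methylene carbon carrying N6, which ends the chain as an amino group with two hydrogens, the former H4 among them.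

In this class two molecules meet at the saddle point; level, geometries and harmonic frequencies: B3LYP-D3(BJ)/def2-SVP; ideal gases, 298.15 K, 1 atm each; barriers count from the separated molecules. A Gibbs free energy of activation adds to the electronic barrier the changes in zero-point energy, thermal enthalpy and, times minus the temperature, entropy. In electronic energy the barrier is 31.8 kcal/mol, in free energy 43.3 kcal/mol: this step's correction comes to +11.5 kcal/mol. Taken alone the entropy term amounts to +13.1 kcal/mol; joining two freely moving molecules into one unit at the saddle point trades translation and rotation for vibration. 129 of this class's steps give a median correction of +11.1 kcal/mol; their middle four fifths span +9.9 kcal/mol to +12.4 kcal/mol; the step told here lies inside that range. To estimate a further step of this class, add 11.1 kcal/mol to its electronic barrier and expect to be within 1.3 kcal/mol, as for at least four in five counted steps. Applied here the rule yields 42.9 kcal/mol, the calculation 43.3 kcal/mol; that leaves 0.4 kcal/mol, which is inside the margin. B3LYP-D3(BJ)/def2-SVP puts this step's electronic barrier too low: on the same geometries ωB97M-V/def2-TZVP gives 43.7 kcal/mol.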